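At the reactant end of the path, before any bond has started to change, there are two molecules to look at, and the whole step stands on one line: `N#CC[C:9](CC#N)=[O+:6][O-:4].[OH2:1]>>N#CC[C:9](CC#N)([O:6][OH:4])[OH:1]`. The step drawn here, read from left to right, is a gas-phase addition of the O-H bond of a single water or alcohol molecule across a carbonyl oxide.

Take the carbonyl oxide as drawn. C9 is the carbon of the reacting group, and it holds a double bond to O6. O6 carries a formal plus charge and a single bond to O4. O4 carries a formal minus charge and is bonded to O6 alone, which makes it the terminal oxygen of the chain C9, O6, O4. The two remaining substituents on C9 are identical: each is a methylene group with a cyano group on its other side. That leaves C9 with no hydrogen of its own. Each methylene carbon sits directly next to C9, and each cyano group stands one atom away from it. O6 and O4 bear no substituent at all.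

The other partner is one water molecule. O1 is its oxygen, H1 is the hydrogen that moves, and the remaining hydrogen simply stays on O1 from start to finish.

Now the bookkeeping of the drawing. Two bonds form and one breaks. C9-O1 forms, tying the water oxygen to the carbon. O4-H1 forms, capping the terminal oxygen. O1-H1 breaks, parting the moving hydrogen from the water oxygen. All three changes belong to the same step. In the drawing, C9-O6 also drops to a single bond, and the formal charges on O6 and O4 are gone.

The product holds every atom of both partners in one molecule. C9 now carries four single bonds: two to the methylene carbons, one to O6 and one to O1. O1 has become a hydroxyl group on C9. O6 and O4 form a peroxide link, with H1 at its end, and this makes a hydroperoxy group on the same carbon. The two cyano-bearing arms are drawn alike on both sides of the arrow. C9 goes from three bonded neighbours to four.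

A bond's progress is the share made of its change in Wiberg bond order from end to end of the path; the energies, electronic, in the gas phase, at B3LYP-D3(BJ)/def2-SVP, count from the complex of the two partners. The barrier comes to 8.0 kcal/mol, the reaction energy to -36.8 kcal/mol. The saddle point in numbers: C9-O1 2.01 Å (bond order 0.33), O4-H1 1.51 Å (bond order 0.25) and O1-H1 1.06 Å (bond order 0.63). There the three forming and breaking bonds have come 24% of their way on the mean; in its class, 79 steps computed alike, the median is 27% and eight of ten lie between 20% and 32%: this step lies inside that span. These steps split at their median reaction energy, -31.0 kcal/mol: the more downhill half has its saddle points at a median of 23%, the other half at 29%: in this class the bonds have come less far at the saddle points of the more downhill steps; this step is of the more downhill half. Its class beside two others computed alike, in the order of their median reaction energies; each gives that median and the median of how far the bonds have come at the saddle points: a 1,3-dipolar cycloaddition of a nitrile imine to an imine, 42 steps: -52.4 kcal/mol, 21%; this step's class, 79 steps: -31.0 kcal/mol, 27%; a [2+2] cycloreversion of a beta-lactone to a ketene and a carbonyl compound, 167 steps: +25.3 kcal/mol, 62%. On a next step of this step's class allow for 7 points to either side of the class's median: eight of ten or more of its steps lie within that; less far the more downhill that next step is.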